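`C=C[O-:7].C[C:8](C)=[CH:9][CH:1]=[O:6]`

How does O7 of the anion come to sit on C8 of the unsaturated partner, and what does that step cost?

Let us begin with the bonds. The bond to be made is O7-C8, and no bond has to be broken outright, as the reaction drawn in full makes plain: `C=C[O-:7].C[C:8](C)=[CH:9][CH:1]=[O:6]>>C=C[O:7][C:8](C)(C)/[CH:9]=[CH:1]/[O-:6]`.

Now read it atom by atom. On the left stands `C=C[O-:7]`, whose O7 carries the negative charge and is joined to a carbon of a carbon-carbon double bond. Beside it stands `C[C:8](C)=[CH:9][CH:1]=[O:6]`. There, C8 bears two methyl groups and is double-bonded to C9, C9 is joined to C1, and C1 is double-bonded to O6. On the right stands `C=C[O:7][C:8](C)(C)/[CH:9]=[CH:1]/[O-:6]`. Its C8 now carries O7, C9 and the two methyl groups, and the negative charge sits on O6. The carbon-carbon double bond of the anion is drawn the same on both sides.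

Next, walk along the chain of the partner. C8-C9 drops to a single bond. C9-C1 rises to a double bond. C1-O6 drops to a single bond.

As drawn, from left to right, this step is a conjugate addition to an unsaturated carbonyl compound.

To follow the path, we need to agree on what the numbers mean. The level is B3LYP-D3(BJ)/ma-def2-SVP (with p functions on hydrogen) in a conductor-like polarizable continuum model of dimethyl sulfoxide and the energies are given in electronic energy, unless something else is named; a barrier is counted from the complex of the two partners; the geometries were optimised in that medium too. Bond orders are Wiberg bond orders in the IAO basis and charges are IAO charges.

Take O7-C8 as the bond to watch. 23% into the stretch of the path in which the bonds change, the electronic energy at B3LYP-D3(BJ)/ma-def2-SVP (with p functions on hydrogen) in a conductor-like polarizable continuum model of dimethyl sulfoxide stands at 3.1 kcal/mol above the complex of the two partners; O7-C8 is 2.50 Å long (bond order 0.08).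

Where does the transition state lie? The transition state lies at 76% of the stretch of the path in which the bonds change.

How high does it stand? The climb comes out as a barrier of 6.5 kcal/mol in electronic energy above the complex of the two partners at B3LYP-D3(BJ)/ma-def2-SVP (with p functions on hydrogen) in a conductor-like polarizable continuum model of dimethyl sulfoxide. Beside it stands a barrier of 6.0 kcal/mol in electronic energy above the complex of the two partners at ωB97M-V/def2-TZVP//B3LYP-D3(BJ)/ma-def2-SVP (with p functions on hydrogen) in a conductor-like polarizable continuum model of dimethyl sulfoxide.

How far has the bond change come at that transition state? Judged by how far the bond change has come at the transition state, 57% (under 40% early, over 60% late), the transition state is central; the per cent of the stretch says where it lies on the way, which is another measure.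

And at what point of the stretch has the new bond between O7 and C8 gone through the middle of its change? O7-C8 reaches half of its change at 72% of the stretch of the path in which the bonds change.

The path runs in one stage.

The path goes on beyond the transition state. The bond to read there is again O7-C8. 99% into the stretch of the path in which the bonds change, the electronic energy at B3LYP-D3(BJ)/ma-def2-SVP (with p functions on hydrogen) in a conductor-like polarizable continuum model of dimethyl sulfoxide stands at 4.0 kcal/mol above the complex of the two partners; O7-C8 is 1.58 Å long (bond order 0.74). For the step as a whole, the calculation gives a 3.2 kcal/mol reaction energy in electronic energy between the minima at the two ends of the path at B3LYP-D3(BJ)/ma-def2-SVP (with p functions on hydrogen) in a conductor-like polarizable continuum model of dimethyl sulfoxide.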